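How far along its path does the saddle point of this step lie, `CC(=O)[N-:1][N+:5](C)=[CH2:7].CO[CH:3]=[CH2:2]>>CO[C@@H:3]1[CH2:7][N:5](C)[N:1](C(C)=O)[CH2:2]1`, and where does that place it among steps of its kind?

Start with the bonds that have to be made. C7-C3 forms, and N1-C2 forms: two new bonds, each joining an atom of one molecule to an atom of the other. Two bonds drawn as double bonds change as well: C7-N5 drops to a single bond, and C3-C2 drops to a single bond. Nothing breaks outright, for C7 stays bonded to N5 and C3 stays bonded to C2 in the product.

The step drawn here, read from left to right, is a 1,3-dipolar cycloaddition of an azomethine imine to an alkene.

Now take the molecules one at a time, and look at what each reacting atom carries. The azomethine imine is `CC(=O)[N-:1][N+:5](C)=[CH2:7]`. Read along its chain of three atoms, C7, N5 and N1. C7 is a methylene end with two hydrogens and nothing else beside its double bond to N5. N5 carries a formal positive charge and a methyl group. N1 is singly bonded to N5, carries a formal negative charge, and bears an acetyl group, whose carbonyl carbon sits directly on N1.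

The alkene is `CO[CH:3]=[CH2:2]`. Its two reacting atoms differ: C3 carries one hydrogen and a methoxy group, bonded through oxygen, while C2 is a methylene end with two hydrogens. The new bonds therefore pair the methylene end C7 with the methoxy-bearing C3, and the acetyl-bearing N1 with the methylene end C2.

The product is `CO[C@@H:3]1[CH2:7][N:5](C)[N:1](C(C)=O)[CH2:2]1`. Walk round its ring: C3 to C7, C7 to N5, N5 to N1, N1 to C2, and C2 back to C3. That makes a five-membered ring of three carbons and two adjacent nitrogens, and the drawn product has no formal charges left. The bond between the two nitrogens stands on both sides of the arrow and is absent from the list of bonds that change. N5 keeps its methyl group, N1 keeps its acetyl group, and C3 keeps its methoxy group. C3 is now a stereocentre, drawn with one configuration, and C7 and C2 are ring methylene groups.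

The path followed here passes through the exo transition state and runs down from it to both ends.

At B3LYP-D3(BJ)/def2-SVP in the gas phase: electronic energies, counted from the complex of the two partners; a bond's progress is the share made of its change in Wiberg bond order between the path's two ends.

15.9 kcal/mol up to the saddle point, -34.4 kcal/mol from end to end of the path.

The saddle point has C7-C3 at 2.17 Å (bond order 0.39) and N1-C2 at 2.21 Å (bond order 0.32).

36%: so far, on the mean, the two forming bonds have come at the saddle point; over 120 steps of the class, computed alike, the median is 31%, and the middle eight tenths run from 27% to 34%: this step lies over the upper end of that span.

Halved at the median of their reaction energies, -37.5 kcal/mol, these steps show a median of 31% at the saddle points of the more downhill half and of 32% in the other half: within a point of each other: in this class the two halves do not part; this step is of the less downhill half.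

Its class beside two others computed alike, in the order of their median reaction energies; each gives that median and the median of how far the bonds have come at the saddle points: this step's class, 120 steps: -37.5 kcal/mol, 31%; a loss of carbon dioxide from a beta-lactone ([2+2] cycloreversion to an alkene), 142 steps: -14.7 kcal/mol, 59%; a [2+2] cycloreversion of a cyclobutanone to a ketene and an alkene, 32 steps: +22.7 kcal/mol, 52%.

A next step of this step's class has 4 points to allow for around the class's median: eight of ten or more of its steps keep within that.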